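Which groups stand at the reacting atoms of `CC(=O)N(C)[C:4](/[CH:5]=[N:2]/C)=[N+:7]=[N-:1]>>CC(=O)N(C)[c:4]1[cH:5][n:2](C)[n:1][n:7]1`? As drawn, from left to right, this step is a ring closure of an alpha-diazoimine to a 1,2,3-triazole. In the reactant `C/[N:2]=[CH:5]/[C:4](=[N+:7]=[N-:1])N(C)C(C)=O`, C4 carries the diazo group and an amide nitrogen, which bears a methyl group and an acetyl group. C5 is bonded to C4, carries one hydrogen and is double-bonded to N2, and N2 carries a methyl group.

How is the diazo group drawn? C4 is double-bonded to N7, and N7 is double-bonded to the terminal atom N1. N7 bears the positive formal charge and N1 the negative one.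

Which bonds change? The terminal nitrogen N1 meets the imine nitrogen N2, and the new bond N2-N1 forms. N2-C5 and C4-N7 drop to single bonds, and C5-C4 rises to a double bond.

What is new in the product `CC(=O)N(C)[c:4]1[cH:5][n:2](C)[n:1][n:7]1`? It has a five-membered ring of C4, C5, N2, N1 and N7, with no formal charge on any atom. N2 now bears C5, N1 and its methyl group.

Counted from the reactant at its lowest located minimum: electronic energies, gas phase, geometries from B3LYP-D3(BJ)/def2-SVP throughout. 10.1 kcal/mol at M06-2X/def2-TZVP, 7.9 kcal/mol at ωB97M-V/def2-TZVP: this step's barrier moves by -2.2 kcal/mol between the two. Over 80 steps of the class, computed alike, that change has a median of -2.4 kcal/mol; its middle eight tenths run from -3.0 kcal/mol to -1.9 kcal/mol: this step lies inside that span. For a next step of this class computed alike, add the class's median to its barrier at M06-2X/def2-TZVP and allow 0.6 kcal/mol either way for the barrier at ωB97M-V/def2-TZVP: eight of ten or more of the counted steps lay inside. Left as it stands, this step's 10.1 kcal/mol at M06-2X/def2-TZVP lies 2.2 kcal/mol from its barrier at ωB97M-V/def2-TZVP; with the median added the sum reads 7.7 kcal/mol and misses by 0.2 kcal/mol: within the allowance. This step belongs to the 80 steps counted.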